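`O=[c:6]1[o:4][n:3][c:7](-[c:2]2c(F)c(F)c(F)c(F)c2F)[o:1]1>>O=[C:6]=[O:4].Fc1c(F)c(F)[c:2]([N:3]=[C:7]=[O:1])c(F)c1F`

`COc1cc[c:2](-[c:7]2[n:3][o:4][c:6](=O)[o:1]2)cc1>>COc1cc[c:2]([N:3]=[C:7]=[O:1])cc1.O=[C:6]=[O:4]`

Each of the two reactions drawn here, read from left to right, is a loss of carbon dioxide from a dioxazolone to an isocyanate (the Lossen type).

The single change between the two structures is the aryl group on C7: pentafluorophenyl in the pentafluorophenyl member, 4-methoxyphenyl in the 4-methoxyphenyl member. The rest of the reactant is drawn alike in both. Each reactant is a dioxazolone with a five-membered ring. Walking round it: C7, N3, O4, C6, O1, then back to C7. C7 is double-bonded to N3, and C6 carries a carbonyl oxygen outside the ring. The aryl group hangs on C7 through its ring carbon C2.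

Bond changes, same for both members. One bond forms, C2-N3, and three break: C2-C7, N3-O4 and C6-O1. O4-C6 rises to a double bond. C7-O1 rises to a double bond. The five-membered ring is gone on the right of the arrow.

Where the changed group sits: directly on the reacting atoms. It is bonded to C7, and its own carbon C2 is one of the atoms whose bonds change. In the pentafluorophenyl member, the other five ring carbons all carry fluorine, two of them right next to C2. In the 4-methoxyphenyl member, the methoxy group is further off, on the ring carbon opposite C2.

Products: carbon dioxide, built from C6, O4 and the carbonyl oxygen, is identical for both members. The other product is the aryl isocyanate, with C2 on N3, then C7, then O1, and it keeps the group that differs.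

Electronic energy and the level B3LYP-D3(BJ)/def2-SVP hold for every barrier here; at 1.0 kcal/mol or less a gap counts as too close to call; for either member a barrier is the height above the reactant at its lowest located minimum; both media are asked on one set of geometries, optimised in the gas phase.

In the gas phase, the pentafluorophenyl member has a barrier of 37.5 kcal/mol and the 4-methoxyphenyl member one of 41.5 kcal/mol; between the two lies a gap of 4.0 kcal/mol, the pentafluorophenyl member being the lower.

In a conductor-like polarizable continuum model of toluene one finds a barrier of 38.3 kcal/mol for the pentafluorophenyl member and of 40.5 kcal/mol for the 4-methoxyphenyl member; the pentafluorophenyl member's is the lower by 2.2 kcal/mol.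

The change from the gas phase to the conductor-like model of toluene moves the pentafluorophenyl member's barrier by +0.8 kcal/mol and the 4-methoxyphenyl member's by -1.0 kcal/mol; the gap, the 4-methoxyphenyl member's barrier less the pentafluorophenyl member's, goes from +4.0 kcal/mol to +2.2 kcal/mol: a move of 1.8 kcal/mol.

Taking the counted pairs of the class together, 269 pairs of 190 reactions, a barrier's move has a median size of 0.4 kcal/mol, a gap's move one of 0.2 kcal/mol, and eight of ten gaps move by no more than 0.5 kcal/mol; of the 63 pairs whose gap is called in the gas phase, the order is kept in the conductor-like model of toluene by 54, turned round by none and too close to call for 9; this pair is one of those counted.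

When a further pair of the class is taken up, the gap in the gas phase carries over to the conductor-like model of toluene as it is, within 0.5 kcal/mol in eight cases of ten; the barriers themselves move at least twice as far: 0.4 kcal/mol in the median against 0.2 kcal/mol; these numbers leave aside how near the continuum model comes to the truth.

The gap of this pair moves by 1.8 kcal/mol, which lies beyond the 0.5 kcal/mol of eight in ten; the pair's order holds: the pentafluorophenyl member has the lower barrier in the gas phase and in the conductor-like model of toluene.

How often such an estimate holds was counted on some computed cases of the class; for further cases it may hold less often.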